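The forecaster in this case could see two structures, the list of bonds that change, the level and the medium; it could see no number of the calculation. The reaction as drawn is `CC(N)(O[CH2:3][CH3:1])[N:8]=[O:7]>>CC1(N)O[CH:3]([CH3:1])[N:8]1[OH:7]`. The reactant carries an ethoxy group on a carbon that also bears a methyl, an amino and a nitroso group. C3 is the ether carbon of that ethoxy group and C1 is its terminal methyl carbon. In the product C3 is joined to N8, so a four-membered ring closes through C3, the ether oxygen, the substituted carbon and N8. H3 has moved from C3 to C1, H1 has moved from C1 to O7, and N8-O7 drops to a single bond. Three bonds form, C3-N8, C1-H3 and O7-H1, and two break, C3-H3 and C1-H1. At the transition state the reacting atoms form a ring of six atoms.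

The forecaster reasoned that closing a four-membered ring from an open chain would bend angles far from their preferred values. It thought that C1 would accept one hydrogen and release another in a costly pentacoordinate-like arrangement. The forecaster expected H1 to travel to O7 with no assistance from a polar leaving group. It reasoned that N8 would be a weak nucleophile on the mistaken premise that its lone pair should be delocalized into the nitroso group; N8 is the nitroso nitrogen itself, and its lone pair lies orthogonal to the N=O π bond. The forecaster concluded that these simultaneous distortions would all be paid for in the barrier. The forecaster expected the ring closure and both hydrogen transfers to progress together, which would place the transition state centrally. The forecaster guessed a length at that point for C1-H3 and for O7-H1.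

The calculation locates a saddle point with a single imaginary frequency of 1724i cm-1. In that mode, O7-H1 makes up 37% of the stretching of the several forming and breaking bonds in the imaginary mode, and C1-H1 makes up 36% of the stretching of the several forming and breaking bonds in the imaginary mode. By contrast, C3-N8 makes up 2% of the stretching of the several forming and breaking bonds in the imaginary mode.

The H3 side of the ring starts from C3-H3 at 1.10 Å at the reactant end of the path and passes through C3-H3 at 1.27 Å at the transition state. Beside it stands C1-H3 at 1.40 Å; the forecast of 1.40 Å for C1-H3 came out exactly right, which counts as a hit. Then comes C1-H3 at 1.10 Å at the product end of the path. The H1 side starts from C1-H1 at 1.10 Å at the reactant end of the path and passes through C1-H1 at 1.36 Å at the transition state. Beside it stands O7-H1 at 1.23 Å. The forecast of 1.25 Å for O7-H1 came out 0.02 Å too long, which counts as a hit. Then comes O7-H1 at 0.97 Å at the product end of the path. Across the two sides, C3-H3 at the transition state, 1.27 Å, is shorter than C1-H1, 1.36 Å. The ring closure shows C3-N8 at 1.89 Å at the transition state, and then C3-N8 at 1.48 Å at the product end of the path.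

The electronic structure of the saddle point comes next. The bond orders are of Wiberg's kind, in the IAO basis and the charges are IAO charges, at B3LYP-D3(BJ)/def2-SVP. For the two bonds that break, the bond order of C3-H3 at the transition state, 0.47, and that of C1-H1, 0.44, are about the same. Among the bonds that form, the bond order of C3-N8 at the transition state, 0.50, is larger than that of C1-H3, 0.34. The nitrogen-oxygen link carries a bond order of 1.31 for N8-O7 at the transition state. The charges on the nitroso group move as well. The path starts from N8 with a charge of 0.03 e at the reactant end of the path and passes through N8 with a charge of -0.14 e at the transition state. On the oxygen it starts from O7 with a charge of -0.25 e at the reactant end of the path and passes through O7 with a charge of -0.36 e at the transition state.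

How far has each bond come? C1-H3 stands at 36% of its change in bond order, while C3-N8 stands at 52% of its change in bond order. C3-N8 is further along than C1-H3 at the transition state. On average the several forming and breaking bonds stand at 49% of their change in bond order at the transition state, and along the path the bonds change in one stage. On the place of the saddle point along the path, the blind forecast that the transition state would be central holds: the transition state is central.

The energies remain. What follows is electronic energy at ωB97M-V/def2-TZVP on geometries from B3LYP-D3(BJ)/def2-SVP in the gas phase wherever nothing else is named, with each barrier counted from the minimum at the reactant end of the path. Between the two ends the step comes out with a -9.2 kcal/mol reaction energy in electronic energy between the minima at the two ends of the path at ωB97M-V/def2-TZVP//B3LYP-D3(BJ)/def2-SVP in the gas phase. For the climb itself, on the geometries optimised at B3LYP-D3(BJ)/def2-SVP, the saddle point's and those of the minima on both sides, the barrier in electronic energy above the minimum at the reactant end of the path in the gas phase comes to 84.9 kcal/mol at B3LYP-D3(BJ)/def2-SVP, 87.9 kcal/mol at M06-2X/def2-TZVP and 87.6 kcal/mol at ωB97M-V/def2-TZVP. Against that closing figure, the blind forecast of 75.0 kcal/mol for the barrier in electronic energy above the minimum at the reactant end of the path at ωB97M-V/def2-TZVP//B3LYP-D3(BJ)/def2-SVP in the gas phase came out 12.6 kcal/mol too low.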